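The groups around the reacting atoms can be read off the reaction as drawn, `CC(C)[C@@H]1[C@@H]([N+](=O)[O-])[C@H:3]2[C:1](=O)[O:9][C@@H:5]1[CH:2]=[CH:7]2>>O=[C:1]=[O:9].CC(C)[C@@H]1[C@@H]([N+](=O)[O-])[CH:3]=[CH:7][CH:2]=[CH:5]1`. Each of C3 and C5 carries one hydrogen, and neither bears the nitro or the isopropyl group directly. The nitro group stands on the ring carbon bonded to C3, and the isopropyl group stands on the ring carbon bonded to C5. These two substituted carbons are bonded to each other, so they form a two-carbon bridge between C3 and C5. A second bridge between the same two atoms is the ester link: C3 is bonded to the carbonyl carbon C1, C1 is bonded to the ring oxygen O9, and O9 is bonded to C5. The third bridge is the alkene: C3 is bonded to C7, C7 is doubly bonded to C2, and C2 is bonded to C5, with one hydrogen on each of C7 and C2. C3 therefore stands next to a carbonyl carbon and an alkene carbon, and C5 next to an ester oxygen and an alkene carbon. As drawn, from left to right, this step is a retro-Diels-Alder loss of carbon dioxide from the bicyclic adduct of a 2-pyrone and an alkene.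

Two bonds break: C3-C1, between two carbons, and C5-O9, between carbon and oxygen. The drawing shows no bond forming between atoms that were apart, so one molecule becomes two. The ester bridge leaves as carbon dioxide, `O=[C:1]=[O:9]`, in which C1 keeps its carbonyl oxygen and O9-C1 rises to a double bond. The other product is `CC(C)[C@H]1[CH:5]=[CH:2][CH:7]=[CH:3][C@@H]1[N+](=O)[O-]`, a cyclohexadiene with a six-membered ring. In it, C3-C7 rises to a double bond, C2-C5 rises to a double bond, and C7-C2 drops to a single bond. The chain C3, C7, C2, C5 is thus the diene of the product. The carbons that bear the nitro and isopropyl groups stay bonded to each other, to C3 and to C5 respectively, and each keeps its hydrogen. In the product, the nitro-bearing carbon therefore stands next to the diene end C3, and the isopropyl-bearing carbon next to the diene end C5. The formal charges of the nitro group are the only ones on either side of the reaction.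

Energies are electronic, at B3LYP-D3(BJ)/def2-SVP in the gas phase, counted from the minimum at the reactant end of the path; how far a bond has come means the share made of its change in Wiberg bond order between the path's two ends. The barrier comes to 31.2 kcal/mol, the reaction energy to -11.4 kcal/mol. At the saddle point C3-C1 measures 1.80 Å (bond order 0.58) and C5-O9 measures 2.16 Å (bond order 0.29). On the mean the two breaking bonds have come 53% of their way at the saddle point; the 246 steps of its class computed alike show a median of 54%, eight of ten between 53% and 55%: this step lies at the lower edge of that span, within a point of its end. Halved at the median of their reaction energies, -9.5 kcal/mol, these steps show a median of 54% at the saddle points of the more downhill half and of 54% in the other half: within a point of each other: in this class the two halves do not part; this step is of the more downhill half. Beside two other classes computed alike, from the most downhill on, each with its median reaction energy and the median of how far the bonds have come at its saddle points: a 1,3-dipolar cycloaddition of an azomethine imine to an alkene, 126 steps: -37.4 kcal/mol, 31%; this step's class, 246 steps: -9.5 kcal/mol, 54%; a loss of dinitrogen from a diazirine to a carbene, 59 steps: +3.0 kcal/mol, 39%. Over the steps of this step's class the bond in C3-C1's place is the further along at the saddle point in 0 of every 100, the one in C5-O9's place in 100; in 0 the two are level or no call can be made; in this step C5-O9 is the further along. A next step of this step's class has one point to allow for around the class's median: eight of ten or more of its steps keep within that. On the same geometries the more reliable ωB97M-V/def2-TZVP gives this step a barrier of 38.2 kcal/mol. At ωB97M-V/def2-TZVP the median reaction energy for the loss of dinitrogen from a diazirine to a carbene would be about -2 kcal/mol in place of +3.0 kcal/mol, so over half of the steps counted for it are downhill, not uphill.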